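Both paths start from the same two molecules, the azide `CC[N:4]=[N+:7]=[N-:6]` and the alkyne `[CH:1]#[C:5]CC(C)C`. The azide is a chain of three nitrogens: N4 carries the ethyl group, N7 stands in the middle, and N6 is the terminal atom. The alkyne has two carbons joined by a triple bond: C5 carries the branched alkyl chain, and C1 carries the hydrogen. Each path is one reaction step. On each, two bonds form, the two ends of the azide, N4 and N6, each take up one alkyne carbon, and a ring of five atoms closes, made of N4, N7, N6, C1 and C5.

Where do the paths part? They part over which nitrogen goes to which carbon. The substituted carbon at substituted nitrogen path is drawn as `CC[N:4]=[N+:7]=[N-:6].CC(C)C[C:5]#[CH:1]>>CC[n:4]1[n:7][n:6][cH:1][c:5]1CC(C)C`. Here N4-C5 forms and N6-C1 forms, and the ring of `CC[n:4]1[n:7][n:6][cH:1][c:5]1CC(C)C` has the ethyl group on N4 and the branched chain on the neighbouring C5. The substituted carbon at terminal nitrogen path is drawn as `CC[N:4]=[N+:7]=[N-:6].CC(C)C[C:5]#[CH:1]>>CC[n:4]1[n:7][n:6][c:5](CC(C)C)[cH:1]1`. Here N4-C1 forms and N6-C5 forms. In `CC[n:4]1[cH:1][c:5](CC(C)C)[n:6][n:7]1` the ethyl group stands on N4, the branched chain stands on C5 next to N6, and C1, with its hydrogen, lies between C5 and N4. The two products have the same atoms and the same kind of ring; what differs is the nitrogen bonded to C5, N4 in one ring and N6 in the other.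

Three questions are open. How far have the new bonds come at each transition state? How high is each barrier? And what, if anything, sets the two transition states apart?

Start with the bonds. The bond orders are of Wiberg's kind, in the IAO basis, at B3LYP-D3(BJ)/def2-SVP. At the transition state of each path the reacting atoms form a ring of five atoms. Take the pairing of N4 with C5 and N6 with C1: N4-C5 has covered 21% of the way to its product bond order at the transition state of the substituted carbon at substituted nitrogen path, and N6-C1 has covered 23% of the way to its product bond order. Now the other pairing, N4 with C1 and N6 with C5: N4-C1 has covered 23% of the way to its product bond order at the transition state of the substituted carbon at terminal nitrogen path, and N6-C5 has covered 21% of the way to its product bond order.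

How high do the two transition states lie? Unless something else is named, barriers are counted from the separated molecules and given in electronic energy, in the gas phase, at ωB97M-V/def2-TZVP//B3LYP-D3(BJ)/def2-SVP. For this pair of transition states, the barrier in electronic energy above the separated molecules at ωB97M-V/def2-TZVP//B3LYP-D3(BJ)/def2-SVP in the gas phase on the substituted carbon at terminal nitrogen path, 20.1 kcal/mol, and that on the substituted carbon at substituted nitrogen path, 19.9 kcal/mol, are about the same. How far apart do the two stand? The barrier in electronic energy above the separated molecules at ωB97M-V/def2-TZVP//B3LYP-D3(BJ)/def2-SVP in the gas phase of the substituted carbon at substituted nitrogen path and that of the substituted carbon at terminal nitrogen path lie 0.2 kcal/mol apart, which counts as about the same. Can one path be named ahead of the other? The substituted carbon at substituted nitrogen path and the substituted carbon at terminal nitrogen path lie too close to name a winner.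

What, then, sets the two transition states apart? In the drawing, the one difference is the pairing of the azide ends with the alkyne carbons. The two paths are about the same in the mean share of their change in bond order that the two forming bonds have made and the synchronicity, all at the transition state. Which new bond has come further within each ring? At the transition state of the substituted carbon at substituted nitrogen path, N6-C1 and N4-C5 are about equally far along, and N4-C1 and N6-C5 are about equally far along at the transition state of the substituted carbon at terminal nitrogen path. And where do the saddle points stand along their paths? The transition state is early in both paths.

What of the two rings at the far end of the paths, the products drawn above? The reaction energy in electronic energy between the separate, relaxed molecules of the two sides at ωB97M-V/def2-TZVP//B3LYP-D3(BJ)/def2-SVP in the gas phase on the substituted carbon at terminal nitrogen path, -74.5 kcal/mol, and that on the substituted carbon at substituted nitrogen path, -75.1 kcal/mol, are about the same.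

And how do the two barriers look at the level that supplied the geometries? The barrier in electronic energy above the separated molecules at B3LYP-D3(BJ)/def2-SVP in the gas phase on the substituted carbon at terminal nitrogen path, 14.6 kcal/mol, and that on the substituted carbon at substituted nitrogen path, 14.2 kcal/mol, are about the same.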